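The first thought on seeing these structures goes to a three-atom chain meeting a ring double bond: `C/[CH:5]=[S+:1]/[O-:9].FC(F)(F)[C:4]1=[CH:7]CCCC1>>C[C@H:5]1[S:1][O:9][C@:4]2(C(F)(F)F)CCCC[C@H:7]12`. The step drawn here, read from left to right, is a 1,3-dipolar cycloaddition of a sulfine (a thiocarbonyl oxide) to an alkene. Partner A is `C/[CH:5]=[S+:1]/[O-:9]`, which bears S1, C5 and O9, and partner B is `FC(F)(F)[C:4]1=[CH:7]CCCC1`, which bears C4 and C7. In partner A, C5 carries a methyl group and a hydrogen and is double-bonded to S1, and S1 is joined to O9, with a formal positive charge on S1 and a formal negative charge on O9. In partner B, C4 and C7 belong to a six-membered ring, C4 carries the trifluoromethyl group and C7 carries a hydrogen. Two bonds form, C5-C7 and O9-C4, and the product holds a five-membered ring of C5, S1, O9, C4 and C7 fused to the six-membered ring. C5-S1 and C7-C4 each drop to a single bond.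

The forecaster reasoned that C5 would be the nucleophilic end of the dipole. It expected the trifluoromethyl group to draw electron density out of the alkene. The forecaster concluded that the carbon remote from that group would be the better electrophilic site and that C4 would be left to accept the oxygen. It argued that bond formation at C4 should be disfavoured because that carbon would bear the withdrawing group and no hydrogen. The forecaster thought that an oxygen-carbon bond to such a tertiary centre should lag as well. The forecaster pictured the forming C5-C7 bond as the shorter contact at the transition state, and it expected O9-C4 to remain the longer one. The forecaster reasoned that a trisubstituted alkene would make the approach of the dipole cost energy. It argued that the substitution at C4 should add to that cost. It expected the complex of the two partners to be a stabilised starting point, which would add to the barrier as counted from there. The forecaster expected the transition state to be central along the path as a whole.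

In the calculation, the path has a single stage. The saddle point has C5-C7 measuring 2.19 Å at the transition state. The forecast of 2.20 Å for C5-C7 is 0.01 Å longer than the calculated value and counts as a hit. The other forming contact appears as O9-C4 measuring 2.15 Å. The forecast of 2.50 Å for O9-C4 is 0.35 Å longer than the calculated value. The finished ring carries C5-C7 measuring 1.54 Å at the product end of the path and O9-C4 measuring 1.43 Å.

The bond orders are of Wiberg's kind, in the IAO basis and the charges are IAO charges, at B3LYP-D3(BJ)/def2-SVP. The saddle point shows C5-C7 with a bond order of 0.41 at the transition state and O9-C4 with a bond order of 0.30. The bonds inherited from the partners carry C5-S1 with a bond order of 1.31, C7-C4 with a bond order of 1.44 and S1-O9 with a bond order of 1.14. Measured along the path, C5-C7 has made 41% of its change in bond order, and O9-C4 has made 32% of its change in bond order. On average the two forming bonds stand at 37% of their change in bond order. The blind forecast that the transition state would be central does not hold: this is an early transition state.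

The atoms of the new bonds offer a further view through their charges. In partner A the charges run from -0.38 e on C5 at the reactant end of the path to -0.26 e on C5 at the transition state. The oxygen terminus runs from -0.79 e on O9 at the reactant end of the path to -0.71 e on O9 at the transition state. In partner B the charges run from -0.12 e on C7 at the reactant end of the path to -0.17 e on C7 at the transition state. The carbon bearing the trifluoromethyl group runs from -0.06 e on C4 at the reactant end of the path to 0.04 e on C4 at the transition state.

How do the orbitals of the two partners stand? The levels of the sulfine comprise the HOMO of partner A at -6.7 eV at B3LYP-D3(BJ)/def2-SVP and the LUMO of partner A at -2.0 eV at B3LYP-D3(BJ)/def2-SVP. The alkene answers with the HOMO of partner B at -7.3 eV at B3LYP-D3(BJ)/def2-SVP and the LUMO of partner B at -0.3 eV at B3LYP-D3(BJ)/def2-SVP. The gap from the HOMO of partner B to the LUMO of partner A at B3LYP-D3(BJ)/def2-SVP, 5.3 eV, is smaller than the gap from the HOMO of partner A to the LUMO of partner B at B3LYP-D3(BJ)/def2-SVP, 6.4 eV.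

What remains is the energy of the step. Unless something else is named, an energy here is an electronic energy at B3LYP-D3(BJ)/def2-TZVP on geometries from B3LYP-D3(BJ)/def2-SVP in the gas phase, and a barrier is counted from the complex of the two partners. The step as a whole comes with a -17.0 kcal/mol reaction energy in electronic energy between the minima at the two ends of the path at B3LYP-D3(BJ)/def2-TZVP//B3LYP-D3(BJ)/def2-SVP in the gas phase. Both partners pay for their deformation on the way to the saddle point: the electronic distortion energy of partner A at B3LYP-D3(BJ)/def2-SVP in the gas phase, 15.2 kcal/mol, is larger than that of partner B, 12.8 kcal/mol. The 15.2 kcal/mol of electronic energy to distort partner A, the 12.8 kcal/mol of electronic energy to distort partner B and the electronic interaction energy of -17.7 kcal/mol between them add up to the barrier of 10.3 kcal/mol in electronic energy above the separated molecules at B3LYP-D3(BJ)/def2-SVP in the gas phase. The climb that closes this account comes out as a barrier of 25.7 kcal/mol in electronic energy above the complex of the two partners at B3LYP-D3(BJ)/def2-TZVP//B3LYP-D3(BJ)/def2-SVP in the gas phase. The blind forecast of 22.0 kcal/mol for the barrier in electronic energy above the complex of the two partners at B3LYP-D3(BJ)/def2-TZVP//B3LYP-D3(BJ)/def2-SVP in the gas phase lies 3.7 kcal/mol under the calculated value. With the geometries unchanged, a better level, ωB97M-V/def2-TZVP, gives this step a barrier of 26.9 kcal/mol above the complex of the two partners and a reaction energy of -28.4 kcal/mol.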